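The step is drawn as `C[C:2](C)=[S+:5][O-:7].CC(C)[C:6]#[CH:1]>>CC(C)[C:6]1=[CH:1][O:7][S:5][C:2]1(C)C`: two methyl groups sit on C2 of the one reactant, an isopropyl group sits on C6 of the other, and a lone hydrogen sits on C1. As drawn, from left to right, this step is a 1,3-dipolar cycloaddition of a sulfine (a thiocarbonyl oxide) to an alkyne. On the left, the sulfine `C[C:2](C)=[S+:5][O-:7]` is a chain of three atoms, C2, S5 and O7, with a carbon-sulfur double bond between C2 and S5, a formal positive charge on S5 and a formal negative charge on O7. Its partner `[CH:1]#[C:6]C(C)C` is a terminal alkyne, with a triple bond between C6 and C1. On the right stands one neutral molecule, `CC(C)[C:6]1=[CH:1][O:7][S:5][C:2]1(C)C`, a ring of five atoms in the sequence C2, C6, C1, O7, S5. Two bonds form: C2-C6 joins the carbon end of the sulfine to the substituted alkyne carbon, and O7-C1 joins the oxygen end to the hydrogen-bearing alkyne carbon. The C2-S5 bond drops to a single bond, and C6-C1 drops to a double bond. Both formal charges are gone on the product side. In the product, C2 has four neighbours, two methyl carbons, C6 and S5, and carries no hydrogen; C6 has three carbon neighbours, its isopropyl group, C2 and C1. The geometries come from B3LYP-D3(BJ)/def2-SVP and stay the same at both levels; the energies are electronic, in the gas phase; reaction energies are differences between the separate, relaxed molecules of the two sides. The reaction energy of this step is -56.1 kcal/mol at B3LYP-D3(BJ)/def2-SVP, -37.5 kcal/mol at B3LYP-D3(BJ)/def2-TZVP: a shift of +18.6 kcal/mol. Among the 679 steps counted for this class, the shift has its median at +19.0 kcal/mol; +17.7 kcal/mol to +20.7 kcal/mol holds eight of ten; this step, one of those counted, lies inside that span. Given a further step of the class, add 19.0 kcal/mol to its reaction energy at B3LYP-D3(BJ)/def2-SVP to estimate the one at B3LYP-D3(BJ)/def2-TZVP, with a margin of 1.7 kcal/mol (how far that span reaches from its median); what the margin covers is the shift's spread among the counted steps, not the error of either level. Worked on this step, -56.1 kcal/mol plus 19.0 kcal/mol makes -37.1 kcal/mol; at B3LYP-D3(BJ)/def2-TZVP the calculation gives -37.5 kcal/mol; the difference, 0.4 kcal/mol, is inside the margin.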